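Question: which bonds have to be made and broken to turn `C[C:1](=[O:3])[C:5](O)=[C:8](C)C>>C[C:1]1=[C:5](O)[C:8](C)(C)[O:3]1` into its product, and what barrier does the calculation give for this step, set among the steps of its class?

The class of this step gathers steps that start from one molecule, drawn from a public data set and recomputed alike, in each of which, as here, a carbon-oxygen bond forms, a carbon-carbon single bond becomes a double bond, a carbon-carbon double bond becomes a single bond and a carbon-oxygen double bond becomes a single bond. The class takes in which changing bonds share an atom and leaves out all else in a structure; in size the members go up to 9 non-hydrogen atoms.

The bond to be made is C8-O3, which joins the two ends of the chain of atoms C8, C5, C1 and O3; no bond among these atoms breaks outright. C1-O3 drops to a single bond, C8-C5 drops to a single bond, and C5-C1 rises to a double bond. The reactant is an open chain that holds a ketone next to an enol. C1 is the carbonyl carbon, with O3 as its oxygen and a methyl group as its other substituent. C5 is the enol carbon: it bears a hydroxyl group and is joined to C1 by a single bond and to C8 by a double bond. C8 bears two methyl groups. The product is a four-membered ring of one oxygen and three carbons. In it O3 is an ether oxygen between C1 and C8, C1 and C5 are the two ring carbons of the double bond, with the methyl group on C1 and the hydroxyl group on C5, and C8 is a saturated ring carbon with two methyl groups.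

Geometries from B3LYP-D3(BJ)/def2-SVP; on them electronic energies in the gas phase, barriers from the minimum at the reactant end of the path. 55.8 kcal/mol at M06-2X/def2-TZVP, 52.6 kcal/mol at ωB97M-V/def2-TZVP: this step's barrier moves by -3.2 kcal/mol between the two. Of its class 123 steps are computed alike: for them that move has a median of -2.5 kcal/mol, and eight of ten lie between -3.0 kcal/mol and -2.0 kcal/mol: this step lies under the lower end of that span. Take the barrier at M06-2X/def2-TZVP of a next step computed alike and add the median of its class; the barrier at ωB97M-V/def2-TZVP should lie within 0.5 kcal/mol of that: it held in eight of ten or more of these steps. Taken as it is, this step's barrier at M06-2X/def2-TZVP misses the one at ωB97M-V/def2-TZVP by 3.2 kcal/mol; with the median added the sum reads 53.3 kcal/mol and misses by 0.7 kcal/mol: outside the allowance. The 123 steps counted include this step.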